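I start with what is drawn. One partner is `COC(=O)[C:9](C)=[N+:4]=[N-:1]`. C9 carries a methyl group and a methyl ester group, and it is double-bonded to N4. N4 bears the formal positive charge, and the terminal N1 bears the negative one. The other partner is `C[C:5]#[C:8]Br`. C5 carries a methyl group, C8 carries the bromine, and a triple bond joins them.

Now the product, `COC(=O)[C@@:9]1(C)[N:4]=[N:1][C:5](C)=[C:8]1Br`. It holds a ring of five atoms: C9, N4, N1, C5, C8. I read off what must happen. C9-C8 forms. N1-C5 forms. These are the two new bonds. C9-N4 drops to a single bond. C8-C5 is a triple bond at the start and a double bond in the ring. In the product C9 has four different neighbours: the methyl group, the ester carbon, N4 and C8. The bromine ends up next to that carbon.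

The whole reaction is `COC(=O)[C:9](C)=[N+:4]=[N-:1].C[C:5]#[C:8]Br>>COC(=O)[C@@:9]1(C)[N:4]=[N:1][C:5](C)=[C:8]1Br`. In the calculation the reacting atoms form a ring of five atoms at the saddle point, with the ester carbonyl group s-trans to the C9-N4 double bond.

My questions, then. Does the ring close in a single pass, or is there a stop on the way? Where on the path does the transition state lie? How long are the two new bonds there? How high is the climb?

I need conventions before any number. For bonding, by bond order is meant the Wiberg bond order in the IAO basis, by charge the IAO charge. For energies, the level is B3LYP-D3(BJ)/def2-SVP in the gas phase and the energies are given in electronic energy, unless something else is named; a barrier is counted from the complex of the two partners.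

The number of stages comes up now. In the calculation the path runs in one stage. I commit to that and move on.

Next, the top of the path. I look at the two contacts that close the ring, carbon to carbon on one side and nitrogen to carbon on the other. The computed path shows that at 31% of the stretch of the path in which the bonds change the electronic energy at B3LYP-D3(BJ)/def2-SVP in the gas phase is 20.9 kcal/mol above the complex of the two partners, with C9-C8 at 2.29 Å (bond order 0.27), N1-C5 at 2.27 Å (0.26). That is the saddle point itself: the transition state comes at 31% of the stretch of the path in which the bonds change. As for its character, judged by how far the bond changes have come, the transition state is early.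

How high is the climb? The path's own level gives a barrier in electronic energy above the complex of the two partners at B3LYP-D3(BJ)/def2-SVP in the gas phase that comes to 20.9 kcal/mol. A second level on the same geometry gives a barrier in electronic energy above the complex of the two partners at ωB97M-V/def2-TZVP//B3LYP-D3(BJ)/def2-SVP in the gas phase that comes to 22.7 kcal/mol.

What about the pace of each new bond? For the carbon-carbon contact, C9-C8 reaches half of its change at 47% of the stretch of the path in which the bonds change. For the nitrogen-carbon contact, N1-C5 reaches half of its change at 54% of that stretch.

What remains is the product end. I look at the same two bonds again, now as members of a closed ring, and at the energy beside them. Close to the end of the stretch, at 97% of the stretch of the path in which the bonds change the electronic energy at B3LYP-D3(BJ)/def2-SVP in the gas phase is 31.8 kcal/mol below the complex of the two partners, with C9-C8 at 1.57 Å (bond order 0.95), N1-C5 at 1.55 Å (0.98).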